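Groups first, as drawn in `CC(=O)/[CH:7]=[N+:8](/C)[O-:2].CO[C:3](C)=[CH2:9]>>CO[C@@:3]1(C)[O:2][N:8](C)[C@H:7](C(C)=O)[CH2:9]1`. C7 carries an acetyl group and a hydrogen, and its neighbour N8 carries a methyl group and O2. N8 has the formal plus charge and O2 the formal minus. On the other molecule C3 carries a methoxy group and a methyl group, and C9 is a plain methylene end.

The step drawn here, read from left to right, is a 1,3-dipolar cycloaddition of a nitrone to an alkene. C7-C9 forms and O2-C3 forms, so a ring of five atoms closes: C3, O2, N8, C7 and C9. C7-N8 drops to a single bond, and so does C9-C3. The transition state here is the exo one, with the carbonyl of the acetyl group s-trans to the C7-N8 double bond. Endo and exo go by the alkene's methyl group here, and not by its ether group.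

The forecaster reasoned that the acetyl group on C7 would lower the accepting orbital of the nitrone. That should make the two molecules a well-matched pair. A distortion cost should still show up in the electronic barrier. For the whole step, the forecaster reasoned that two pi bonds would be traded for two sigma bonds. It expected the lost conjugation of the enol ether to cost something, yet it expected a release of energy overall.

Now the height of the climb. What follows is electronic energy at ωB97M-V/def2-TZVP on geometries from B3LYP-D3(BJ)/def2-SVP in the gas phase, with each barrier counted from the separated molecules, wherever nothing else is named. For this step the calculation gives a 13.7 kcal/mol barrier at ωB97M-V/def2-TZVP//B3LYP-D3(BJ)/def2-SVP in the gas phase, in electronic energy, above the separated molecules. The blind forecast of 12.0 kcal/mol for the barrier in electronic energy above the separated molecules at ωB97M-V/def2-TZVP//B3LYP-D3(BJ)/def2-SVP in the gas phase lies 1.7 kcal/mol under the calculated value and counts as a hit.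

Where does the count start? So far the zero is the separated molecules. The two molecules also form a complex, and that minimum is a starting point of its own. From there the calculation has a 17.0 kcal/mol barrier at ωB97M-V/def2-TZVP//B3LYP-D3(BJ)/def2-SVP in the gas phase, in electronic energy, above the complex of the two partners. The gap between the two zeros comes next. Counted from the complex of the two partners the barrier in electronic energy at B3LYP-D3(BJ)/def2-SVP in the gas phase is 6.0 kcal/mol higher than counted from the separated molecules. Keep basis-set superposition in mind: with a double-zeta basis, partners that sit close use each other's basis functions, so the complex and the saddle point both come out a few kcal/mol too low relative to the separated molecules.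

Next I keep the geometries fixed and change the level. On the geometries optimised at B3LYP-D3(BJ)/def2-SVP, the saddle point's and those of the minima on both sides, the barrier in electronic energy above the separated molecules in the gas phase comes to 8.6 kcal/mol at B3LYP-D3(BJ)/def2-SVP, 8.5 kcal/mol at B3LYP-D3(BJ)/6-31G(d), 12.1 kcal/mol at M06-2X/6-311+G(d,p), 13.0 kcal/mol at PBE0-D3(BJ)/def2-TZVP and 13.7 kcal/mol at ωB97M-V/def2-TZVP. Staying with the same functional, set against B3LYP-D3(BJ)/def2-SVP, B3LYP-D3(BJ)/6-31G(d)//B3LYP-D3(BJ)/def2-SVP moves the barrier, counted from the separated molecules, by 0.1 kcal/mol: the two values count as about the same; both barriers are in electronic energy in the gas phase. Two other levels remain. For the first, set against B3LYP-D3(BJ)/def2-SVP, M06-2X/6-311+G(d,p)//B3LYP-D3(BJ)/def2-SVP raises the barrier, counted from the separated molecules, by 3.5 kcal/mol; both barriers are in electronic energy in the gas phase. For the second, set against B3LYP-D3(BJ)/def2-SVP, PBE0-D3(BJ)/def2-TZVP//B3LYP-D3(BJ)/def2-SVP raises the barrier, counted from the separated molecules, by 4.4 kcal/mol; both barriers are in electronic energy in the gas phase.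

Last, where the step leads. The path ends with a reaction energy of -34.0 kcal/mol at ωB97M-V/def2-TZVP//B3LYP-D3(BJ)/def2-SVP in the gas phase, in electronic energy, between the minima at the two ends of the path. The same path also comes with a reaction energy of -25.3 kcal/mol at B3LYP-D3(BJ)/def2-SVP in the gas phase, in electronic energy, between the minima at the two ends of the path. The separate molecules come to a reaction energy of -37.3 kcal/mol at ωB97M-V/def2-TZVP//B3LYP-D3(BJ)/def2-SVP in the gas phase, in electronic energy, between the separate, relaxed molecules of the two sides. The blind forecast of -30.0 kcal/mol for the reaction energy in electronic energy between the separate, relaxed molecules of the two sides at ωB97M-V/def2-TZVP//B3LYP-D3(BJ)/def2-SVP in the gas phase lies 7.3 kcal/mol over the calculated value.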